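Two bonds have to be made in `C/[CH:2]=[N+:4](/C)[O-:5].N#CC[N:9]=[CH2:7]>>C[C@H:2]1[N:4](C)[O:5][CH2:7][N:9]1CC#N`: C2-N9 and O5-C7. C2-N4 is drawn as a double bond and drops to a single bond in the same step, and N9-C7 drops to a single bond as well. N4-O5 is drawn as a single bond on both sides of the arrow. No bond is drawn as breaking outright.

As drawn, from left to right, this step is a 1,3-dipolar cycloaddition of a nitrone to an imine.

What does the nitrone `C/[CH:2]=[N+:4](/C)[O-:5]` bring to the reacting atoms? C2 carries a methyl group and one hydrogen. N4 carries a second methyl group and O5, and the drawing puts a formal positive charge on N4 and a formal negative charge on O5.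

What does the imine `N#CC[N:9]=[CH2:7]` bring? C7 is a methylene end, with two hydrogens and nothing else beside N9. N9 carries a cyanomethyl group, whose cyano group stands outside the list of changing bonds.

Which end meets which? The carbon end of the nitrone, C2, is joined to the nitrogen of the imine, N9. The oxygen end, O5, is joined to the methylene end, C7. At the saddle point the reacting atoms form a ring of five atoms, and the shape of that transition state is exo.

What is new in the product `C[C@@H:2]1[N:9](CC#N)[CH2:7][O:5][N:4]1C`? It holds a saturated ring of five atoms, running C2, N4, O5, C7, N9, with neither of the formal charges left. C2 now bears nitrogen on two sides and is drawn as a stereocentre of one configuration, and C7 is a methylene between O5 and N9.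

Gas phase, electronic energies, barriers from the separated molecules; the geometries come from B3LYP-D3(BJ)/def2-SVP.

Between B3LYP-D3(BJ)/def2-SVP and B3LYP-D3(BJ)/def2-TZVP this step's barrier moves by +5.5 kcal/mol: from 9.2 kcal/mol to 14.7 kcal/mol.

The 47 steps of its class computed alike show +5.0 kcal/mol in the median for that change, eight of ten between +4.0 kcal/mol and +6.0 kcal/mol: this step lies inside that span.

Add the class's median to a barrier at B3LYP-D3(BJ)/def2-SVP: in eight of ten or more of these steps the sum lay within 1.0 kcal/mol of the barrier at B3LYP-D3(BJ)/def2-TZVP; on a next step of the class allow for as much.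

For this step the sum is 14.2 kcal/mol and the barrier at B3LYP-D3(BJ)/def2-TZVP 14.7 kcal/mol: 0.5 kcal/mol apart, within the allowance; with nothing added the two barriers lie 5.5 kcal/mol apart; this step is itself among the 47 steps counted.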